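Let me take this from the drawing. The step is `C/[CH:6]=[CH:9]/[CH:8]=[CH:5]\[C:7](Cl)=[C:3]=O>>C[C@H:6]1[CH:9]=[CH:8][CH:5]=[C:7](Cl)[C:3]1=O`. I read the groups on the atoms that matter. C3 bears the oxygen, and it is double-bonded to that oxygen and to C7. So C3 is the middle carbon of a ketene unit. C7 bears the chlorine. It is also joined by a single bond to C5. C6 bears the methyl group and one hydrogen, and it is double-bonded to C9. C9 is joined by a single bond to C8. C8 is double-bonded to C5. C5, C8 and C9 carry one hydrogen each. That is the whole chain, with C3 at one end and C6 at the other. The drawn reactant has no ring.

The step drawn here, read from left to right, is a six-electron ring closure of a dienylketene to a cyclohexa-2,4-dienone.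

Now I list the bonds. C3-C6 forms, and it is the one new bond. It joins the two ends of the chain. The ring of the drawn product has six atoms. C3-C7 drops to a single bond. C5-C8 drops to a single bond. C9-C6 drops to a single bond. C7-C5 rises to a double bond. C8-C9 rises to a double bond. In the drawn product the oxygen is still on C3, the chlorine is still on C7 and the methyl group is still on C6.

I have questions for the path, and I take each one where it comes up. Two conventions come in here. The bond orders are of Wiberg's kind, in the IAO basis. Energies are given in electronic energy at B3LYP-D3(BJ)/def2-SVP in the gas phase, unless something else is named, and a barrier is counted from the minimum at the reactant end of the path.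

I start with the new bond, so I watch C3 and C6. 24% into the stretch of the path in which the bonds change, the electronic energy at B3LYP-D3(BJ)/def2-SVP in the gas phase stands at 2.3 kcal/mol above the minimum at the reactant end of the path; C3-C6 is 2.37 Å long (bond order 0.17). Where does the transition state lie? The transition state comes at 32% of the stretch of the path in which the bonds change. How high is it? The calculation finds a barrier in electronic energy above the minimum at the reactant end of the path at B3LYP-D3(BJ)/def2-SVP in the gas phase that comes to 2.6 kcal/mol. Right beside it stands a barrier in electronic energy above the minimum at the reactant end of the path at ωB97M-V/def2-TZVP//B3LYP-D3(BJ)/def2-SVP in the gas phase that comes to 5.8 kcal/mol. How far has the bond change come there? Judged by how far the bond change has come at the transition state, 21% (under 40% early, over 60% late), the transition state is early; the per cent of the stretch says where it lies on the way, which is another measure. Along the path the bonds change in one stage. Where does C3-C6 reach the midpoint of its change? C3-C6 is half changed at 54% of the stretch of the path in which the bonds change. I keep my eye on C3-C6. 95% into the stretch of the path in which the bonds change, the electronic energy at B3LYP-D3(BJ)/def2-SVP in the gas phase stands at 21.5 kcal/mol below the minimum at the reactant end of the path; C3-C6 is 1.65 Å long (bond order 0.88). The point at 95% of that stretch is not the path's end: its energy stands 12.1 kcal/mol above the minimum at the product end of the path. Then comes a reaction energy in electronic energy between the minima at the two ends of the path at B3LYP-D3(BJ)/def2-SVP in the gas phase that comes to -33.6 kcal/mol.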